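`CC[C:9](=[CH2:5])[CH:7]=[O:2].C1C[CH:4]=[CH:8]O1>>CC[C:9]1=[CH:7][O:2][C@@H:4]2CCO[C@@H:8]2[CH2:5]1`

`F[C:9](=[CH2:5])[CH:7]=[O:2].C1C[CH:4]=[CH:8]O1>>F[C:9]1=[CH:7][O:2][C@H:4]2CCO[C@H:8]2[CH2:5]1`

Taken from left to right as drawn, each of the two reactions is a hetero-Diels-Alder reaction of a heterodiene with an alkene.

The single change between the two structures is the group on C9: an ethyl group in the ethyl member, a fluorine atom in the fluoro member. The left-hand side of each member holds two separate molecules. One is an open chain in which C5 is double-bonded to C9, C9 is single-bonded to C7, and C7 is double-bonded to O2. The other is dihydrofuran, whose five-membered ring holds the C8-C4 double bond, with C8 bonded to the ring oxygen. The right-hand side of each member holds one molecule with two fused rings. Its new bonds are C5-C8 and O2-C4, which close a ring of six atoms: C5, C9, C7, O2, C4 and C8. This ring shares the C8-C4 bond with the five-membered ring. C5-C9, C7-O2 and C8-C4 each drop to a single bond, and C9-C7 rises to a double bond. On both sides, the changed group stands directly on C9, an atom whose bonds to C5 and C7 change. C9 belongs to neither new bond; it is next to C5, one end of C5-C8.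

Only the level changes; the reaction energies stay electronic and in the gas phase; the four numbers rest on the structures optimised at B3LYP-D3(BJ)/def2-SVP; reaction energies are ranked with their signs, the more negative being the lower, and not ranked at 1.0 kcal/mol or less apart; one definition serves both members: right-hand side less left-hand side, taken between the separate, relaxed molecules of the two sides.

The ethyl member has a reaction energy of -28.6 kcal/mol at M06-2X/def2-TZVP, the fluoro member one of -30.2 kcal/mol; the two differ by 1.6 kcal/mol, with the fluoro member the lower.

At ωB97M-V/def2-TZVP, -28.5 kcal/mol is computed as the reaction energy of the ethyl member, -29.5 kcal/mol as that of the fluoro member, 1.0 kcal/mol from each other: no lower member is named.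

The fluoro member's reaction energy less the ethyl member's equals the energy of an exchange on paper, in which the fluoro member's reaction runs forwards and the ethyl member's backwards.

Between M06-2X/def2-TZVP and ωB97M-V/def2-TZVP the shifts in reaction energy are +0.1 kcal/mol for the ethyl member, +0.7 kcal/mol for the fluoro member: the difference goes from -1.6 kcal/mol to -1.0 kcal/mol, a change of 0.6 kcal/mol.

Within the class (112 counted pairs from 141 reactions), the median sizes are 0.5 kcal/mol for the shift of a reaction energy and 0.3 kcal/mol for the change of a difference; in eight pairs out of ten the change stays at 0.5 kcal/mol or less; a lower member can be named at M06-2X/def2-TZVP in 85 pairs: at ωB97M-V/def2-TZVP the same member is lower in 80, the other in none, and the call is too close in 5; this pair is one of the pairs counted for the class.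

If a pair is a new one of this class, take the difference at ωB97M-V/def2-TZVP to be its value at M06-2X/def2-TZVP: within 0.5 kcal/mol of that value eight times out of ten; in 80 of the 85 ranked pairs the lower member stays the same; for a single reaction energy the median shift is 0.5 kcal/mol: above a difference's 0.3 kcal/mol, yet under twice that; whether either level is right in itself, these counts do not say.

Held against that rule, this pair's difference changes by 0.6 kcal/mol, outside the rule's 0.5 kcal/mol; the ranking that can be given at M06-2X/def2-TZVP, with the fluoro member lower, is too close to call at ωB97M-V/def2-TZVP.

How often such an estimate holds was counted on some computed cases of the class; for further cases it may hold less often.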